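Question: in `FC(F)(F)c1cccc([N:5]=[N+:2]=[N-:7])c1.[CH2:6]=[CH2:9]>>FC(F)(F)c1cccc([N:5]2[N:2]=[N:7][CH2:9][CH2:6]2)c1`, how high is the barrier and where on the path does the transition state lie?

Answer. N5 carries the benzene ring, and the trifluoromethyl group stands on that ring in the meta position to N5. N5 is joined to N2, and N2 is joined to N7, the terminal nitrogen of the chain. N2 is drawn with a positive formal charge and N7 with a negative one, and the drawn product has neither charge. C6 and C9 are the two methylene ends of ethene, joined by a double bond, and each bears two hydrogens. The step drawn here, read from left to right, is a 1,3-dipolar cycloaddition of an azide to an alkene.

Two bonds form: N5-C6 and N7-C9. C6-C9 drops to a single bond, and N5-N2 drops to a single bond. The drawn product is a ring of five atoms, three nitrogens and two carbons, and the benzene ring hangs on it as a substituent. At the transition state, the reacting atoms form a ring of five atoms. Three things are open: the height of the barrier, the place of the transition state on the path, and how far the forming bonds have come there.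

For the numbers, what follows is electronic energy at B3LYP-D3(BJ)/def2-SVP in the gas phase, with each barrier counted from the complex of the two partners, wherever nothing else is named. Charges are IAO charges and bond orders are Wiberg bond orders in the IAO basis. The two distances to watch along the path are N5-C6 and N7-C9. 3% into the stretch of the path in which the bonds change, the electronic energy at B3LYP-D3(BJ)/def2-SVP in the gas phase stands at 8.7 kcal/mol above the complex of the two partners; N5-C6 is 2.55 Å long (bond order 0.06), N7-C9 is 2.67 Å long (0.05).

How high is the barrier? The calculation gives a 17.6 kcal/mol barrier at B3LYP-D3(BJ)/def2-SVP in the gas phase, in electronic energy, above the complex of the two partners, and beside it stands a 22.3 kcal/mol barrier at ωB97M-V/def2-TZVP//B3LYP-D3(BJ)/def2-SVP in the gas phase, in electronic energy, above the complex of the two partners.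

Where does the transition state lie? 47% of the stretch of the path in which the bonds change lies before the transition state.

How far have the two forming bonds come there? The two forming bonds have made 35% of their change in bond order at the transition state, on average: by that measure (under 40% early, over 60% late) it is early; where it lies on the way, in per cent of the stretch, is another measure.

The atoms to look at next are again N5 and C6, then N7 and C9. 47% into the stretch of the path in which the bonds change, the electronic energy at B3LYP-D3(BJ)/def2-SVP in the gas phase stands at 17.6 kcal/mol above the complex of the two partners; N5-C6 is 2.17 Å long (bond order 0.32), N7-C9 is 2.12 Å long (0.38). From the point at 47% of that stretch the energy has 42.5 kcal/mol yet to fall to the minimum at the product end of the path. The step as a whole has a reaction energy of -24.9 kcal/mol at B3LYP-D3(BJ)/def2-SVP in the gas phase, in electronic energy, between the minima at the two ends of the path.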